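Question: what does the step `CCO[C:7](=[O:2])[CH2:4][SiH:8](C)C>>CCO[C:7]([O:2][SiH:8](C)C)=[CH2:4]` do to its bonds, and what margin belongs on a further step of its class?

The methylene carbon C4 stands between the carbonyl carbon C7 of an ethyl ester and Si8, which carries two methyl groups and one hydrogen. C7 bears the carbonyl oxygen O2 and the ethoxy group. As drawn, from left to right, this step is a 1,3-shift of a silyl group from carbon to oxygen. The reactant is an ethyl ester with a dimethylsilyl group on the carbon next to its carbonyl carbon. The product is a ketene acetal: its C7 carries the ethoxy group and a silyloxy group, and C4 is now a terminal methylene end. On the product side Si8-O2 is a new bond, and Si8-C4 is gone. In the drawing, C4-C7 rises to a double bond and C7-O2 drops to a single bond.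

All energies are electronic energies in the gas phase; each reaction energy is taken between the reactant and the product, each at its lowest located minimum; both levels are run on one set of geometries, from B3LYP-D3(BJ)/def2-SVP. The reaction energy of this step is 5.1 kcal/mol at B3LYP-D3(BJ)/def2-SVP, 3.6 kcal/mol at ωB97M-V/def2-TZVP: a shift of -1.5 kcal/mol. In this class, with 203 steps counted, the shift has its median at -1.8 kcal/mol; -2.6 kcal/mol to -0.4 kcal/mol holds eight of ten; this step is among those counted and lies inside that span. For a further step of this class, the reaction energy at ωB97M-V/def2-TZVP is estimated as the one at B3LYP-D3(BJ)/def2-SVP less 1.8 kcal/mol, allowing 1.4 kcal/mol, as far as that span reaches from the median; such a margin covers the move from one level to the other and says nothing of the error left at the second. This step by the rule: 5.1 kcal/mol less 1.8 kcal/mol comes to 3.3 kcal/mol; the calculation at ωB97M-V/def2-TZVP has 3.6 kcal/mol, a gap of 0.3 kcal/mol, inside the margin.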